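The question is which bonds between the named atoms are made and broken in the step `COC(OC)[C@@H:4](C)[OH:9].C[CH:1]=[O:7]>>COC(OC)[C:4](C)=[O:9].C[CH2:1][OH:7]`, and what barrier the step carries.

The step drawn here, read from left to right, is an uncatalysed transfer of two hydrogens from an alcohol to a carbonyl group.

Two bonds have to be made, H4-C1 and H9-O7, and two have to be broken, H4-C4 and O9-H9. The alcohol is `COC(OC)[C@@H:4](C)[OH:9]`. Its C4 carries a methyl group, the hydroxyl oxygen O9 with H9, the hydrogen H4, and a carbon bearing two methoxy groups. The carbonyl compound is acetaldehyde, `C[CH:1]=[O:7]`, in which C1 bears a methyl group and a hydrogen and is double-bonded to O7. H4 passes from C4 to C1, and H9 passes from O9 to O7. C4-O9 rises to a double bond, and the alcohol becomes the ketone `COC(OC)[C:4](C)=[O:9]`, with C4 standing between the methyl group and the carbon with the two methoxy groups. C1-O7 drops to a single bond, and acetaldehyde becomes ethanol, `CCO`. C4 is a stereocentre as drawn in the alcohol and carries three groups in the ketone.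

The level is B3LYP-D3(BJ)/def2-SVP throughout, and the kind of energy is electronic; the zero of every barrier is the separated molecules; nothing was optimised in a solvent model: the gas-phase geometries are kept, and the energy in such a model is computed on them as they are.

The barrier of this step is 18.7 kcal/mol in the gas phase, 20.3 kcal/mol in a conductor-like polarizable continuum model of toluene; that makes a shift of +1.6 kcal/mol.

Among the steps counted for the class, 249 in all, the barrier shifts by a median of +1.4 kcal/mol, in eight of ten steps by +1.0 kcal/mol to +1.7 kcal/mol; this step, itself counted, lies within that span.

If a further step of this class is in question, add 1.4 kcal/mol to the value in the gas phase, and the result estimates that step's barrier in the conductor-like model of toluene; the margin on that is 0.4 kcal/mol, the farthest that the span runs from its median; what the margin covers is the shift's spread among the counted steps, not a model's error.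

For the step at hand, 18.7 kcal/mol plus 1.4 kcal/mol gives 20.1 kcal/mol, while the conductor-like model of toluene gives 20.3 kcal/mol, a distance of 0.2 kcal/mol, inside the margin; had nothing been added, 1.6 kcal/mol would lie between the two. B3LYP-D3(BJ)/def2-SVP puts this step's gas-phase barrier too low: on the same geometries ωB97M-V/def2-TZVP gives 28.1 kcal/mol.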